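What is on the page has to be settled before anything else: `C[N:1]=[N+:9]=[N-:4].COC(=O)C[C:5]#[CH:8]>>COC(=O)C[c:5]1[n:4][n:9][n:1](C)[cH:8]1`. On seeing these structures the forecaster reasoned that N1 and N4 would close onto C8 and C5 in a single transition state. The step drawn here, read from left to right, is a 1,3-dipolar cycloaddition of an azide to an alkyne. Partner A is `C[N:1]=[N+:9]=[N-:4]`, which bears N1, N4 and N9, and partner B is `[CH:8]#[C:5]CC(=O)OC`, which bears C5 and C8.

The drawing settles a few things with no calculation at all. N1 carries the methyl group, N4 is the far end of the chain of three nitrogens, and N9 stands between them. C8 carries a hydrogen, and C5 carries the methylene group that leads on to the ester group. Two bonds form, N1-C8 and N4-C5. The product holds a ring of five atoms, with the methyl group and the methylene group on ring atoms that are not neighbours.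

What must one know to put a height on the barrier? The forecaster reasoned that the methylene group should insulate the ester group from the triple bond. It reasoned that the ester group could then act only as a mild inductive acceptor. The forecaster judged that the methyl group on N1 would help only a little. To the forecaster the alkyne was essentially an unactivated terminal alkyne. It expected a barrier in the range of thermal additions of azides to such alkynes.

And the two new bonds, would they have one length? The forecaster argued that C8 would be the more open and the more electrophilic end of the alkyne. It reasoned that N1 would pair with that carbon through its lone-pair character. N1-C8 should then be the shorter forming bond, and N4-C5, on the substituted carbon, should trail it. What of the look of the transition state? Both forming bonds were expected to stay stretched beyond their product lengths and yet to lie inside van der Waals contact. The forecaster concluded that the transition state would be central.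

Now the calculation. Is the saddle point a true one? The calculation finds a single imaginary frequency of 407i cm-1. What lengths do the forming bonds have there? The optimised structure has N1-C8 at 2.18 Å at the transition state. The forecast of 2.15 Å for N1-C8 came out 0.03 Å too short, which counts as a hit. The other forming bond stands at N4-C5 at 2.22 Å. The forecast of 2.30 Å for N4-C5 came out 0.08 Å too long, which counts as a hit. What lengths do these two bonds reach in the ring? The ring closes with N1-C8 at 1.36 Å at the product end of the path and N4-C5 at 1.36 Å.

How much bonding is there at the saddle point? A definition comes first: the charges are IAO charges and the bond orders are of Wiberg's kind, in the IAO basis, at B3LYP-D3(BJ)/def2-SVP. The forming bonds show a bond order of 0.28 for N1-C8 at the transition state and a bond order of 0.28 for N4-C5. The bonds of the two partners stand at a bond order of 1.47 for N1-N9, a bond order of 2.12 for N9-N4 and a bond order of 2.55 for C8-C5. The two forming bonds have made 21% of their change in bond order on average. The blind forecast that the transition state would be central does not hold: the transition state is early. The path runs in one stage, and along the path N1-C8 and N4-C5 change together. How is the stretching shared in the motion across the saddle point? N1-C8 makes up 42% of the stretching of the two forming bonds in the imaginary mode, and N4-C5 makes up 58% of the stretching of the two forming bonds in the imaginary mode. Has charge passed between the partners by this point? The structure carries a net charge of 0.00 e on partner A at the transition state and a net charge of 0.00 e on partner B at the transition state.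

Energies need a convention of their own: unless something else is named, an energy here is an electronic energy with zero-point energy at ωB97M-V/def2-TZVP on geometries from B3LYP-D3(BJ)/def2-SVP in the gas phase and a barrier is counted from the complex of the two partners. What does each partner pay to reach this geometry? The electronic distortion energy of partner A at B3LYP-D3(BJ)/def2-SVP in the gas phase, 17.8 kcal/mol, is larger than that of partner B, 7.8 kcal/mol. Against that stands an electronic interaction energy of -11.5 kcal/mol between the two distorted partners at the transition state at B3LYP-D3(BJ)/def2-SVP in the gas phase. Which pairing of frontier orbitals has the narrower gap? The gap from the HOMO of partner B to the LUMO of partner A at B3LYP-D3(BJ)/def2-SVP, 6.5 eV, is smaller than the gap from the HOMO of partner A to the LUMO of partner B at B3LYP-D3(BJ)/def2-SVP, 7.0 eV. The step as a whole comes with a reaction energy of -69.1 kcal/mol between the minima at the two ends of the path, in electronic energy with zero-point energy at ωB97M-V/def2-TZVP//B3LYP-D3(BJ)/def2-SVP in the gas phase.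

How high, then, is the climb? One figure is a 14.2 kcal/mol barrier above the separated molecules, in electronic energy at B3LYP-D3(BJ)/def2-SVP in the gas phase. The figure that answers the question as it was posed is a 22.7 kcal/mol barrier above the complex of the two partners, in electronic energy with zero-point energy at ωB97M-V/def2-TZVP//B3LYP-D3(BJ)/def2-SVP in the gas phase. The blind forecast of 25.0 kcal/mol for the barrier in electronic energy with zero-point energy above the complex of the two partners at ωB97M-V/def2-TZVP//B3LYP-D3(BJ)/def2-SVP in the gas phase came out 2.3 kcal/mol too high.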